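In `Clc1cccc([C:3]2=[C:5](Cl)[C:6](=[O:1])[C:10](=[O:2])[O:4]2)c1>>[O+:2]#[C-:10].Clc1cccc([C:3](=[O:4])[C:5](Cl)=[C:6]=[O:1])c1` the bonds to be made and broken are these: O4-C10 breaks, C10-C6 breaks, and no new bond forms between atoms that were apart.

Where do those two bonds sit? The reactant `[O:2]=[C:10]1[O:4][C:3](c2cccc(Cl)c2)=[C:5](Cl)[C:6]1=[O:1]` is a five-membered ring of O4, C3, C5, C6 and C10. C10 carries the carbonyl oxygen O2 and is bonded to the ring oxygen O4 and to C6, which carries the carbonyl oxygen O1. C5-C3 is the one double bond in the ring. Each of the two bonds that break ends at C10, so C10 ends up bonded to O2 alone.

What leaves the ring? With both ring bonds gone, C10 and O2 depart as carbon monoxide, `[C-:10]#[O+:2]`. C10-O2 is drawn double in the ring and triple in that product.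

What becomes of the remaining atoms? They form an open chain, `[O:1]=[C:6]=[C:5](Cl)[C:3](=[O:4])c1cccc(Cl)c1`. O4 is now bonded to C3 alone, and O4-C3 rises to a double bond, which makes C3 a ketone carbon. C5-C3 drops to a single bond. C6-C5 rises to a double bond. C6 now carries C5 and O1 by double bonds, and the chain ends in a ketene.

Which groups stay as they are? The chlorine on C5 and the aryl ring on C3 keep their places, and the aryl ring appears in the product with its meta chlorine unchanged.

How many molecules take part? One reactant splits into two products, and no second reagent enters. The calculation treats all of this as one reaction step, with one saddle point between the ring and the two products.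

Each number in a solvent rests on single points at the gas-phase geometries, in electronic energy at B3LYP-D3(BJ)/def2-SVP, and is set against the gas phase; the barrier is counted from the minimum at the reactant end of the path; up to 0.5 kcal/mol counts as about the same.

For this step the calculation gives a barrier of 34.9 kcal/mol in the gas phase.

Acetonitrile raises the barrier by 2.8 kcal/mol in the conductor-like model and raises it by 4.0 kcal/mol in SMD.

Toluene raises the barrier by 1.5 kcal/mol in the conductor-like model and raises it by 2.6 kcal/mol in SMD.

In the conductor-like model the barrier comes out 1.3 kcal/mol higher in acetonitrile than in toluene.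

Charges are IAO charges.

As drawn, the labelled atoms are the ring atoms O4, C3, C5, C6 and C10 with the carbonyl oxygens O1 and O2: O4-C10 breaks, C10-C6 breaks, O4-C3 rises to a double bond, C6-C5 rises to a double bond, C5-C3 drops to a single bond, and C10-O2 goes from drawn double to drawn triple.

Signs aside, the labelled atoms bear about as much charge at the transition state as at the reactant end of the path.

Of every 100 steps computed alike whose labelled atoms bear about as much charge, signs aside, at the transition state, acetonitrile in the conductor-like model lowers the barrier in 51, leaves it about the same in 33 and raises it in 16: this step is one of the 16 with the higher barrier; in SMD acetonitrile raises this step's barrier.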